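I start with what is drawn. The azide is `Clc1ccc([N:4]=[N+:7]=[N-:3])cc1`. N4 carries the chlorophenyl ring. N7 sits in the middle with the formal positive charge. N3 is the open end with the formal negative charge. The alkene is `C/[CH:9]=[CH:5]/C=O`. C9 bears the methyl group. C5 bears the aldehyde group. The methyl and the aldehyde are drawn trans across the double bond.

Now the product, `C[C@@H:9]1[N:4](c2ccc(Cl)cc2)[N:7]=[N:3][C@H:5]1C=O`. I trace its ring: C9, N4, N7, N3, C5, and back to C9. It is a ring of five atoms. The aryl nitrogen N4 is joined to the methyl carbon C9. The terminal nitrogen N3 is joined to the aldehyde carbon C5. Two bonds form: N4-C9 forms and N3-C5 forms. C9-C5 drops to a single bond. N4-N7 drops to a single bond. The formal charges on N7 and N3 are gone in the product. The reacting atoms form a ring of five atoms at the saddle point, and there the aldehyde's carbonyl group is s-cis to the reacting C9-C5 double bond.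

I write down what is open. How many stages does the path have? Where on it does the transition state lie? How do the two new bonds stand against each other there? How high is the climb?

I need conventions before I read anything: the level is B3LYP-D3(BJ)/def2-SVP in the gas phase and the energies are given in electronic energy, unless something else is named; a barrier is counted from the complex of the two partners. Also, the bond orders are of Wiberg's kind, in the IAO basis.

I begin at the reactant end and look at the two gaps, nitrogen to carbon on each side. In the calculation, at 2% of the stretch of the path in which the bonds change the electronic energy at B3LYP-D3(BJ)/def2-SVP in the gas phase is 8.6 kcal/mol above the complex of the two partners, with N4-C9 at 2.50 Å (bond order 0.07), N3-C5 at 2.71 Å (0.04).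

On the number of stages, the path runs in one stage. That leaves one top to locate. On its place, the transition state comes at 46% of the stretch of the path in which the bonds change. By the bonds themselves, judged by how far the bond changes have come, the transition state is early. Next I set the two new bonds side by side, and at the transition state, N4-C9 and N3-C5 are about equally far along.

Now the height. The climb comes out as a barrier in electronic energy above the complex of the two partners at B3LYP-D3(BJ)/def2-SVP in the gas phase that comes to 17.6 kcal/mol. With the second functional on the same geometry I get a barrier in electronic energy above the complex of the two partners at ωB97M-V/def2-TZVP//B3LYP-D3(BJ)/def2-SVP in the gas phase that comes to 22.4 kcal/mol.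

I move on past the top, toward the product end. The things to look at are the same two contacts, and where the energy stands against the complex. How close are the atoms of the closing ring there? The computed path shows that at 76% of the stretch of the path in which the bonds change the electronic energy at B3LYP-D3(BJ)/def2-SVP in the gas phase is 5.6 kcal/mol above the complex of the two partners, with N4-C9 at 1.74 Å (bond order 0.75), N3-C5 at 1.87 Å (0.70).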